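In `C/[N:1]=[CH:5]/[C:4](C)=[C:9]=[O:8]>>C[N:1]1[C:4]2(C)[C:9](=[O:8])[CH:5]12`, a methyl group sits on N1 and a second methyl group sits on C4, while C5 carries one hydrogen and C9 carries O8 as its one further partner beyond C4. A class here gathers steps in which the same bonds change; in this step a carbon-carbon bond forms, a carbon-nitrogen bond forms, a carbon-carbon double bond becomes a single bond and a carbon-nitrogen double bond becomes a single bond; its fellow members are steps that start from one molecule, from a public data set, recomputed here. Membership goes by the changing bonds and by which of them share an atom, not by what else the molecule bears; the largest member has 9 non-hydrogen atoms. The reactant `C/[N:1]=[CH:5]/[C:4](C)=[C:9]=[O:8]` is one open-chain molecule with two linked units: an imine unit, with its double bond between N1 and C5, and a ketene unit, in which C9 is doubly bonded to both C4 and O8. A single bond between C5 and C4 joins the two units. Two bonds form in the step. C5-C9 closes between the imine carbon and the central ketene carbon, and C4-N1 closes between the methyl-bearing ketene carbon and the imine nitrogen. C4-C9 drops to a single bond, and C5-N1 drops to a single bond. The product `C[N:1]1[CH:5]2[C:9](=[O:8])[C:4]21C` is bicyclic, with two three-membered rings that share the bond between C4 and C5: one ring holds N1 and the other holds C9. C4 now bears its methyl group and three ring bonds, C5 its hydrogen and three ring bonds, N1 its methyl group and two ring bonds, and C9 the carbonyl oxygen O8 and two ring bonds. Counted from the minimum at the reactant end of the path: electronic energies, gas phase, geometries from B3LYP-D3(BJ)/def2-SVP throughout. From M06-2X/def2-TZVP to ωB97M-V/def2-TZVP this step's barrier goes from 76.5 kcal/mol to 77.3 kcal/mol: by +0.8 kcal/mol. For that change the class's median is -1.3 kcal/mol over 91 steps computed alike; eight of ten lie between -2.8 kcal/mol and +0.5 kcal/mol; this step lies over the upper end of that span. Between M06-2X/def2-TZVP and ωB97M-V/def2-TZVP the class moves by -1.3 kcal/mol in the median, less than the scatter around it: what counts on a next step of this class computed alike is the allowance, 1.8 kcal/mol around the barrier at M06-2X/def2-TZVP with the median added: it held in eight of ten or more of these steps. Left as it stands, this step's 76.5 kcal/mol at M06-2X/def2-TZVP lies 0.8 kcal/mol from its barrier at ωB97M-V/def2-TZVP; with the median added the sum reads 75.2 kcal/mol and misses by 2.1 kcal/mol: outside the allowance; on this step the median added makes the miss larger, not smaller. This step belongs to the 91 steps counted.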